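Note to self on this pair. Start from the drawing: `N#C[C:5]1=[CH:1][CH:4]=[CH:9]C1.c1coc([CH:6]=[S:2])n1>>N#C[C@@:5]12C[C@@H:9]([CH:4]=[CH:1]1)[S:2][C@@H:6]2c1ncco1`. The diene `N#C[C:5]1=[CH:1][CH:4]=[CH:9]C1` carries the cyano group on C5, one of its two reacting ends, and a single hydrogen on C9, the other end. The partner `[S:2]=[CH:6]c1ncco1` has C6 double-bonded to S2, with the oxazol-2-yl group on C6. In the other member the partner is `CC[CH:6]=[S:2]`, where an ethyl group stands on C6, and nothing else differs. Two bonds form, C5-C6 and C9-S2. In the drawing C6-S2 drops to a single bond, C5-C1 and C4-C9 drop to single bonds, and C1-C4 rises to a double bond. The reacting atoms form a ring of six atoms at the transition state, exo in both members. The varied group therefore sits directly on an atom that gains a bond, and S2 is its neighbour.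

Two questions to keep in view. What does the swap on C6 do to the barrier? And which of the two new bonds shifts at the transition state, the one at C6 or the one at S2?

What follows is electronic energy at ωB97M-V/def2-TZVP on geometries from B3LYP-D3(BJ)/def2-SVP in the gas phase, with each barrier counted from the separated molecules, wherever nothing else is named. In the calculation, going from the ethyl member to the oxazol-2-yl member lowers the barrier in electronic energy above the separated molecules at ωB97M-V/def2-TZVP//B3LYP-D3(BJ)/def2-SVP in the gas phase by 2.8 kcal/mol, from 7.7 kcal/mol to 4.9 kcal/mol. For comparison, the barrier in electronic energy above the separated molecules at B3LYP-D3(BJ)/def2-SVP in the gas phase for the oxazol-2-yl member, 0.1 kcal/mol, is lower than that for the ethyl member, 2.8 kcal/mol.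

Now the two transition states, bond by bond. The bond orders are of Wiberg's kind, in the IAO basis and the charges are IAO charges, at B3LYP-D3(BJ)/def2-SVP. The group stands on C6. The bond to ask about next is C5-C6. At this bond, the share of its change in bond order that C5-C6 has made at the transition state of the oxazol-2-yl member, 30%, is smaller than that at the transition state of the ethyl member, 36%. Then the sulfur end: the share of its change in bond order that C9-S2 has made at the transition state of the oxazol-2-yl member, 53%, is larger than that at the transition state of the ethyl member, 40%.

How do the two new bonds stand against each other inside each member? Here, C9-S2 and C5-C6 are about equally far along at the transition state of the ethyl member, and C9-S2 is further along than C5-C6 at the transition state of the oxazol-2-yl member. Along the path, the transition state of the ethyl member is early, and the transition state of the oxazol-2-yl member is central.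

What about charge on the partner's two reacting atoms? Computed, the charge on C6 at the transition state of the oxazol-2-yl member, -0.29 e, is more negative than that at the transition state of the ethyl member, -0.21 e, and the charge on S2 at the transition state of the oxazol-2-yl member, 0.05 e, is more positive than that at the transition state of the ethyl member, -0.07 e. At the diene's two ends, the two members are about the same in the charge on C5 and the charge on C9, all at the transition state.

Where do the two steps end? Here, the reaction energy in electronic energy between the separate, relaxed molecules of the two sides at ωB97M-V/def2-TZVP//B3LYP-D3(BJ)/def2-SVP in the gas phase for the ethyl member, -29.7 kcal/mol, is lower than that for the oxazol-2-yl member, -27.9 kcal/mol.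

Does the share of change in bond order at C9-S2 go along with the barrier here?

In this pair the lower barrier in electronic energy above the separated molecules at ωB97M-V/def2-TZVP//B3LYP-D3(BJ)/def2-SVP in the gas phase goes with the larger share of its change in bond order that C9-S2 has made at the transition state.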